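Two molecules, two ways to join them. One starting material is `CC[C:8]#[N+:5][CH2-:4]`: N5 is bonded to C8, which carries the ethyl group, and to the methylene end C4. The other is `C[Si](C)(C)[C:6]#[CH:1]`, a triple bond between C6, which carries the trimethylsilyl group, and C1, which carries a hydrogen. For anyone planning this ring, the question is which end goes where. Each of the two ends of the one molecule has to bond to one end of the other, and a five-membered ring closes. Two new carbon-carbon bonds form on either route, and the only thing that changes is the pairing.

In the one pairing, C8 bonds to the unsubstituted carbon C1 and C4 bonds to C6: `CC[C:8]#[N+:5][CH2-:4].C[Si](C)(C)[C:6]#[CH:1]>>CC[C:8]1=[N:5][CH2:4][C:6]([Si](C)(C)C)=[CH:1]1`. The silyl group then stands on the ring carbon bonded to C4. In the other pairing, C8 bonds to the substituted carbon C6 and C4 bonds to C1: `CC[C:8]#[N+:5][CH2-:4].C[Si](C)(C)[C:6]#[CH:1]>>CC[C:8]1=[N:5][CH2:4][CH:1]=[C:6]1[Si](C)(C)C`. Here the silyl group stands on the ring carbon bonded to C8. The two products are isomers, and each keeps a double bond between C1 and C6. These are the two paths, the substituted carbon at unsubstituted carbon path and the substituted carbon at substituted carbon path, named for where C8 lands.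

Bond order is the yardstick for how much of a new bond exists at any point, and the bond orders are of Wiberg's kind, in the IAO basis, at B3LYP-D3(BJ)/def2-SVP. A chemist wants three things from these routes. How far apart are the reacting atoms when each path reaches its transition state? How much of each new bond is there by then? And how high is each barrier, and does the gap separate the two routes?

Take the pairing of C8 with C1. The calculation has C8-C1 at 2.36 Å and C4-C6 at 2.70 Å at the transition state of the substituted carbon at unsubstituted carbon path. At that same point, C8-C1 has made 20% of its change in bond order, and C4-C6 has made 16% of its change in bond order.

Now the pairing of C8 with C6. The optimised structure has C8-C6 at 2.61 Å and C4-C1 at 2.35 Å at the transition state of the substituted carbon at substituted carbon path. Here C8-C6 has made 16% of its change in bond order, and C4-C1 has made 23% of its change in bond order.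

With the geometries in view, the height of each barrier is the next thing to ask. The level is ωB97M-V/def2-TZVP//B3LYP-D3(BJ)/def2-SVP in the gas phase, the energies are given in electronic energy and a barrier is counted from the separated molecules, unless something else is named. Side by side, the barrier in electronic energy above the separated molecules at ωB97M-V/def2-TZVP//B3LYP-D3(BJ)/def2-SVP in the gas phase on the substituted carbon at substituted carbon path, 5.4 kcal/mol, and that on the substituted carbon at unsubstituted carbon path, 6.0 kcal/mol, are about the same. How wide is the gap in plain figures? The barrier in electronic energy above the separated molecules at ωB97M-V/def2-TZVP//B3LYP-D3(BJ)/def2-SVP in the gas phase of the substituted carbon at unsubstituted carbon path and that of the substituted carbon at substituted carbon path lie 0.6 kcal/mol apart, which counts as about the same. Is that enough to put one route ahead of the other? The substituted carbon at substituted carbon path and the substituted carbon at unsubstituted carbon path lie too close to name a winner.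

What about the rings that come out at the end of each path? The reaction energy in electronic energy between the separate, relaxed molecules of the two sides at ωB97M-V/def2-TZVP//B3LYP-D3(BJ)/def2-SVP in the gas phase on the substituted carbon at substituted carbon path, -89.9 kcal/mol, and that on the substituted carbon at unsubstituted carbon path, -90.2 kcal/mol, are about the same.

Back to the two transition structures, where the pairings can be set against each other. At which end of the triple bond does the longer of the two forming bonds lie on each path? C4-C6 at the transition state of the substituted carbon at unsubstituted carbon path, 2.70 Å, is longer than C8-C1, 2.36 Å. Then, for the other pairing, C8-C6 at the transition state of the substituted carbon at substituted carbon path, 2.61 Å, is longer than C4-C1, 2.35 Å.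

Where does each saddle point stand between starting materials and product? The transition state is early in both paths. A second set of barriers comes last, and the barrier in electronic energy above the separated molecules at B3LYP-D3(BJ)/def2-SVP in the gas phase on the substituted carbon at substituted carbon path, 2.4 kcal/mol, and that on the substituted carbon at unsubstituted carbon path, 2.7 kcal/mol, are about the same.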